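`c1cc([C:1]([O:5][CH2:8][CH:7]=[CH2:3])=[S:4])ccn1>>c1cc([C:1](=[O:5])[S:4][CH2:3][CH:7]=[CH2:8])ccn1`

`CC(C)[C:1]([O:5][CH2:8][CH:7]=[CH2:3])=[S:4]>>CC(C)[C:1](=[O:5])[S:4][CH2:3][CH:7]=[CH2:8]`

The pair shown is made of two reactions of a single class: each time, from left to right as drawn, a [3,3] rearrangement of an O-allylic thiono compound to the S-allylic thiolo compound, drawn as one step.

Both reactions share one core: the carbon C1, bonded to S4 and O5, and a chain of three carbons, C8, C7 and C3. On the left-hand side of each, C1 carries a double bond to S4 and a single bond to O5. O5 in turn is bonded to C8, C8 is singly bonded to C7, and C7 is doubly bonded to the terminal carbon C3. The right-hand side of each has S4-C3 as a new bond, and O5-C8 is lost. C1-O5 rises to a double bond and C8-C7 rises to a double bond; S4-C1 drops to a single bond and C7-C3 drops to a single bond. The one group that is changed stands on C1, on both sides of each reaction. In the 4-pyridyl member it is a ring of six atoms with one nitrogen, attached through the ring carbon opposite that nitrogen. In the isopropyl member it is a carbon bearing two methyl groups, attached through that carbon. The group therefore sits on an atom whose bonds change, next to S4 and O5, at which the bonds that form and break end.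

The reaction energies compared come from the single level B3LYP-D3(BJ)/def2-SVP, for the gas phase; the four numbers rest on the structures optimised at B3LYP-D3(BJ)/def2-SVP, on which the harmonic frequencies are computed at the same level; either member's reaction energy is a difference between the reactant and the product, each at its lowest located minimum: right-hand side less left-hand side; which member has the lower, that is the more negative, reaction energy is said only for differences above 1.0 kcal/mol; in the free energies the temperature is 298.15 K and each molecule is an ideal gas at 1 atm.

For the reaction energy in electronic energy the calculation returns -10.5 kcal/mol for the 4-pyridyl member and -12.3 kcal/mol for the isopropyl member: the isopropyl member is lower in reaction energy by 1.8 kcal/mol.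

The 4-pyridyl member's reaction energy in free energy amounts to -11.5 kcal/mol, the isopropyl member's to -13.9 kcal/mol, so that the isopropyl member lies 2.4 kcal/mol lower.

Subtracting the 4-pyridyl member's reaction energy from the isopropyl member's gives the energy of a formal exchange: the isopropyl member's reaction forwards, the 4-pyridyl member's backwards.

The step from electronic energy to free energy changes the reaction energy of the 4-pyridyl member by -1.0 kcal/mol and that of the isopropyl member by -1.6 kcal/mol; the difference reads -1.8 kcal/mol in electronic energy and -2.4 kcal/mol in free energy and so changes by 0.6 kcal/mol.

In this class, where 155 pairs of 135 reactions are counted, 0.6 kcal/mol is the median size of a difference's change, 0.9 kcal/mol that of a reaction energy's shift; in eight pairs out of ten the change is 1.2 kcal/mol or less; ranking is possible in electronic energy for 72 pairs: in free energy the ranking comes out the same in 55, opposite in 1, too close to call in 16; this pair was itself counted for the class.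

In the case of one more pair from this class, the difference in free energy can be put equal to the one in electronic energy, a rule that is off by 1.2 kcal/mol or less eight times out of ten; the ranking is kept in 55 of 72 ranked pairs; a difference changes by 0.6 kcal/mol in the median, a reaction energy on its own shifts by 0.9 kcal/mol: more, though not twice as much; agreement between the two settings is counted; the accuracy of the harmonic treatment is a separate matter.

For this pair the rule is off by 0.6 kcal/mol, a miss within the 1.2 kcal/mol that covers eight pairs in ten; and the isopropyl member keeps the lower reaction energy from electronic energy to free energy.

How often such an estimate holds was counted on some computed cases of the class; for further cases it may hold less often.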